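`C/[N+:4]([CH2-:9])=[CH:7]\c1ccc([N+](=O)[O-])cc1.Cl[C:3]#[CH:2]>>C[N:4]1[CH2:9][CH:2]=[C:3](Cl)[C@@H:7]1c1ccc([N+](=O)[O-])cc1`

`C/[N+:4]([CH2-:9])=[CH:7]\[c:6]1ccc([N+](=O)[O-])cc1.C[C:3]#[CH:2]>>C[N:4]1[CH2:9][CH:2]=[C:3](C)[C@H:7]1[c:6]1ccc([N+](=O)[O-])cc1`

Taken from left to right as drawn, each of the two reactions is a 1,3-dipolar cycloaddition of an azomethine ylide to an alkyne.

The single change between the two: C3 carries a chloro group in the chloro member and a methyl group in the methyl member. On the left-hand side of each reaction stand two molecules. One is the azomethine ylide: N4 bears the positive formal charge, C9 is a methylene end with the negative formal charge, and N4 is double-bonded to C7, which carries the nitrophenyl ring. The other is the alkyne, C3 triple-bonded to C2, with a hydrogen on C2. On the right-hand side stands one molecule, a five-membered ring running N4, C9, C2, C3, C7, with the formal charges gone from N4 and C9. In both members it has two bonds that the left-hand side lacks: C7-C3 forms and C9-C2 forms. No bond is lost outright. C7-N4 drops to a single bond, and C3-C2, triple on the left, is a ring double bond on the right. The changed group sits directly on an atom whose bonds change, on both sides: on the left on the alkyne carbon C3, on the right on the ring carbon C3, which holds the new C7-C3 bond and the double bond to C2.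

Reactants and products keep the structures optimised at B3LYP-D3(BJ)/def2-SVP, at whichever level their energy is computed; only the level changes; the reaction energies stay electronic and in the gas phase; lower means more negative or less positive, and a lower member is named only where the two differ by more than 1.0 kcal/mol; a reaction energy is, for both members, the difference between the separate, relaxed molecules of the two sides, left-hand side subtracted from right-hand side.

The chloro member's reaction energy at M06-2X/def2-TZVP amounts to -86.4 kcal/mol, the methyl member's to -78.8 kcal/mol: the chloro member is lower in reaction energy by 7.6 kcal/mol.

At ωB97M-V/def2-TZVP, -94.5 kcal/mol is computed as the reaction energy of the chloro member, -86.5 kcal/mol as that of the methyl member; the chloro member's reaction energy is the lower of the two, by 8.0 kcal/mol.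

The methyl member's reaction energy less the chloro member's equals the energy of an exchange on paper, in which the methyl member's reaction runs forwards and the chloro member's backwards.

Between M06-2X/def2-TZVP and ωB97M-V/def2-TZVP the shifts in reaction energy are -8.1 kcal/mol for the chloro member, -7.7 kcal/mol for the methyl member; with its sign, the difference is +7.6 kcal/mol before and +8.0 kcal/mol after the change, 0.4 kcal/mol apart.

For this class the count runs over 876 pairs, which draw on 582 reactions: a reaction energy shifts by 5.6 kcal/mol in the median, a difference by 0.4 kcal/mol (sizes only); eight in ten differences change by 0.9 kcal/mol at most; for the 762 pairs that can be ranked at M06-2X/def2-TZVP, the ranking at ωB97M-V/def2-TZVP is the same in 750, reversed in none and too close to call in 12; the pairs counted for the class include this pair.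

Looking ahead to the next pair of this class, the difference at M06-2X/def2-TZVP is kept as the estimate at ωB97M-V/def2-TZVP, with 0.9 kcal/mol either way covering eight cases out of ten; the lower member stays the lower in 750 of 762 pairs that can be ranked; a difference changes by 0.4 kcal/mol in the median, a reaction energy on its own shifts by 5.6 kcal/mol: at least twice as much; whether either level is right in itself, these counts do not say.

Carried over unchanged, this pair's difference would be off by 0.4 kcal/mol, within the 0.9 kcal/mol allowed; the ranking is the same both times: the chloro member lies lower at M06-2X/def2-TZVP and at ωB97M-V/def2-TZVP.

How often such an estimate holds was counted on some computed cases of the class; for further cases it may hold less often.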